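`c1cc(-[n:1]2[n:5][n:7][cH:6][n:8]2)co1`

How much does the barrier for pushing dinitrogen out of this ring care about the group on N1?

Notes to self, starting with the step as drawn for the 3-furyl member: `c1cc(-[n:1]2[n:5][n:7][cH:6][n:8]2)co1>>c1cc([N-:1][N+:8]#[CH:6])co1.[N:7]#[N:5]`. The reactant `c1nnn(-c2ccoc2)n1` has a five-membered ring of four nitrogens and one carbon, with the furan ring attached through one nitrogen. The comparison partner is `FC(F)n1ncnn1`: same ring, with a difluoromethyl group in place of the 3-furyl group. Nothing else differs.

Reading the drawing: C6-N7 breaks and N1-N5 breaks. N5 and N7 leave as dinitrogen, and N5-N7 ends as its triple bond. What remains is the open chain `[CH:6]#[N+:8][N-:1]c1ccoc1`, with N1 still bonded to N8 and a triple bond between N8 and C6. That chain carries a formal negative charge on N1 and a formal positive charge on N8. The varied group therefore sits directly on an atom that loses a bond in this step, and on the atom that ends up with the formal negative charge.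

Open questions: how high is each barrier, what do the two saddle points look like, and where does each step end?

Barriers come next, and here the level is ωB97M-V/def2-TZVP//B3LYP-D3(BJ)/def2-SVP in the gas phase, energies are told in electronic energy and a barrier is measured from the reactant at its lowest located minimum, save where something else is named. In the calculation, going from the difluoromethyl member to the 3-furyl member raises the barrier in electronic energy above the reactant at its lowest located minimum at ωB97M-V/def2-TZVP//B3LYP-D3(BJ)/def2-SVP in the gas phase by 5.2 kcal/mol, from 43.4 kcal/mol to 48.6 kcal/mol.

Now the transition states, and for these charges are IAO charges and bond orders are Wiberg bond orders in the IAO basis, at B3LYP-D3(BJ)/def2-SVP. The two breaking bonds are the obvious place to begin: how far have N1-N5 and C6-N7 come in each member? Across the pair, the two members are about the same in the mean share of their change in bond order that the two breaking bonds have made, the charge on N7 and the synchronicity, all at the transition state. As for position along the path, the transition state is late in both members.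

Next, the atom that carries the group. What charge sits on N1 at the saddle point? Computed side by side, the charge on N1 at the transition state of the 3-furyl member, -0.17 e, is more positive than that at the transition state of the difluoromethyl member, -0.25 e.

Then the ring carbon, which keeps N8 and parts from N7. For this atom, the charge on C6 at the transition state of the 3-furyl member, -0.07 e, is more negative than that at the transition state of the difluoromethyl member, -0.04 e.

N5 is on its way out in dinitrogen. The 3-furyl member has N5 with a charge of -0.03 e at the transition state of the 3-furyl member, and the difluoromethyl member has N5 with a charge of -0.01 e at the transition state of the difluoromethyl member.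

Where does each step end, with dinitrogen gone and the chain relaxed? For the two ends of the step, the reaction energy in electronic energy between the separate, relaxed molecules of the two sides at ωB97M-V/def2-TZVP//B3LYP-D3(BJ)/def2-SVP in the gas phase for the 3-furyl member, 22.3 kcal/mol, is higher than that for the difluoromethyl member, 16.3 kcal/mol.

One last check on the barriers themselves: the barrier in electronic energy above the reactant at its lowest located minimum at B3LYP-D3(BJ)/def2-SVP in the gas phase for the 3-furyl member, 40.9 kcal/mol, is higher than that for the difluoromethyl member, 37.8 kcal/mol.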